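`O=C(C(F)(F)F)[C:7]#[N+:9][S-:5].CC[C:2](C1CC1)=[O:6]`

Two bonds have to be made, C7-O6 and S5-C2, in the step `O=C(C(F)(F)F)[C:7]#[N+:9][S-:5].CC[C:2](C1CC1)=[O:6]>>CC[C@:2]1(C2CC2)[S:5][N:9]=[C:7](C(=O)C(F)(F)F)[O:6]1`. The step drawn here, read from left to right, is a 1,3-dipolar cycloaddition of a nitrile sulfide to a carbonyl group. Neither of the two new bonds comes at the price of a bond broken outright, but O6-C2 drops to a single bond, and C7-N9 is drawn triple on the left and double on the right.

Take nothing in that drawing on trust; go through the atoms one at a time. C7 is the nitrile carbon, and it carries a carbonyl group that bears a trifluoromethyl group. N9 is bonded to both C7 and S5 and has the formal positive charge. S5 is the terminal atom of that chain and has the formal negative charge. In the other partner, C2 is the carbonyl carbon and O6 is its oxygen, and C2 bears an ethyl group and a cyclopropyl ring. Both of these groups are still on C2 on the right of the arrow. The trifluoromethyl group and its carbonyl group are likewise still on C7 there, drawn intact. Two separate molecules stand on the left and one stands on the right. The product as drawn holds a five-membered ring. Its members are C2, S5, N9, C7 and O6.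

A sceptic wants the terms fixed ahead of any number: unless something else is named, an energy here is an electronic energy at B3LYP-D3(BJ)/def2-SVP in the gas phase, and a barrier is counted from the complex of the two partners. Likewise, by bond order is meant the Wiberg bond order in the IAO basis, by charge the IAO charge.

How long are C7-O6 and S5-C2 on the reactant side of the path? 3% into the stretch of the path in which the bonds change, the electronic energy at B3LYP-D3(BJ)/def2-SVP in the gas phase stands at 8.0 kcal/mol above the complex of the two partners; C7-O6 is 2.32 Å long (bond order 0.06), S5-C2 is 3.10 Å long (0.05). The path has a single stage.

Where does the transition state lie? The transition state lies at 39% of the stretch of the path in which the bonds change.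

How far have the bond changes come at that saddle point? Judged by how far the bond changes have come at the transition state, 31% on average (under 40% early, over 60% late), the transition state is early; the per cent of the stretch says where it lies on the way, which is another measure.

A height from one level is worth checking against a second. How high does the transition state stand? The calculation gives a 14.5 kcal/mol barrier in electronic energy above the complex of the two partners at B3LYP-D3(BJ)/def2-SVP in the gas phase. Beside it stands a 15.9 kcal/mol barrier in electronic energy above the complex of the two partners at ωB97M-V/def2-TZVP//B3LYP-D3(BJ)/def2-SVP in the gas phase.

Beyond the saddle point, what do C7-O6 and S5-C2 measure? 97% into the stretch of the path in which the bonds change, the electronic energy at B3LYP-D3(BJ)/def2-SVP in the gas phase stands at 12.7 kcal/mol below the complex of the two partners; C7-O6 is 1.37 Å long (bond order 1.01), S5-C2 is 2.12 Å long (0.80).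

Careful here: the point at 97% of that stretch is not the path's end: its energy stands 5.5 kcal/mol above the minimum at the product end of the path. The step as a whole comes to a -18.2 kcal/mol reaction energy in electronic energy between the minima at the two ends of the path at B3LYP-D3(BJ)/def2-SVP in the gas phase. B3LYP-D3(BJ)/def2-SVP puts this step's reaction energy too high: on the same geometries ωB97M-V/def2-TZVP gives -29.2 kcal/mol.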